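In `C/[N:8]=[N+:1](\C)[N-:5]c1c(F)c(F)c(F)c(F)c1F` and `C/[N:8]=[N+:1](\C)[N-:5]c1ccc(Br)cc1` a chain of three nitrogen atoms runs from N8 through N1 to N5. N8 and N1 each bear a methyl group, N1 carries the formal positive charge and N5 the formal negative charge. The partner in both reactions is the alkyne `[CH:3]#[C:7]Cl`, whose C7 bears the chlorine and whose C3 bears a hydrogen. N5-C7 and N8-C3 are the two bonds that form, and the ring that closes has five atoms. N5 bears the pentafluorophenyl group in one member and the 4-bromophenyl group in the other, and nothing else differs. The varied group sits directly on an atom that gains a bond.

From the structures the forecaster reasoned that the filled orbital of the dipole meeting the empty orbital of the alkyne would matter most, and that N5 would act as the nucleophilic end attacking C7. The forecaster expected the 4-bromophenyl group to leave the negative charge largely on N5 and to keep the dipole reactive. A pentafluorophenyl group should pull density out of N5 and should lower the filled orbital of the dipole. That would make the dipole a poorer donor and a more stabilized starting point that would need more energy to bend toward the transition state. The forecaster concluded that the 4-bromophenyl member would have the lower barrier. The forecaster judged that the gap would be clear but not dramatic because the group would act on only one terminus.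

The level is ωB97M-V/def2-TZVP//B3LYP-D3(BJ)/def2-SVP in the gas phase and the energies are given in electronic energy, unless something else is named; a barrier is counted from the separated molecules. The blind forecast that the 4-bromophenyl member would have the lower barrier holds: the barrier in electronic energy above the separated molecules at ωB97M-V/def2-TZVP//B3LYP-D3(BJ)/def2-SVP in the gas phase for the pentafluorophenyl member, 19.3 kcal/mol, is higher than that for the 4-bromophenyl member, 15.8 kcal/mol. On the size of the gap, the blind forecast of 2.5 kcal/mol for the gap by which the 4-bromophenyl member would lie below the other, both barriers taken in electronic energy above the separated molecules at ωB97M-V/def2-TZVP//B3LYP-D3(BJ)/def2-SVP in the gas phase, came out 1.0 kcal/mol too small, which counts as a hit. In the calculation, the barrier in electronic energy above the separated molecules at ωB97M-V/def2-TZVP//B3LYP-D3(BJ)/def2-SVP in the gas phase of the 4-bromophenyl member lies 3.5 kcal/mol below that of the pentafluorophenyl member.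

At each saddle point the reacting atoms form a ring of five atoms. Bond orders are Wiberg bond orders in the IAO basis and charges are IAO charges, at B3LYP-D3(BJ)/def2-SVP. The transition state is early in both members. The varied group stands on N5, and the next bond to ask about is N5-C7, the new bond at that atom. N5-C7 at the transition state of the pentafluorophenyl member, 2.48 Å, is longer than that bond at the transition state of the 4-bromophenyl member, 2.31 Å. The other new bond, N8-C3, lies at the opposite terminus of the chain. N8-C3 at the transition state of the pentafluorophenyl member, 1.98 Å, is shorter than that bond at the transition state of the 4-bromophenyl member, 2.04 Å. The two new bonds of one saddle point can also be set beside each other: N8-C3 at the transition state of the pentafluorophenyl member, 1.98 Å, is shorter than N5-C7, 2.48 Å, and N8-C3 at the transition state of the 4-bromophenyl member, 2.04 Å, is shorter than N5-C7, 2.31 Å.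

The charges come next. The two members are about the same in the charge on N5, the charge on C3 and the charge on C7, all at the transition state. The other terminus of the chain shows a charge of -0.19 e on N8 at the transition state of the pentafluorophenyl member and a charge of -0.21 e on N8 at the transition state of the 4-bromophenyl member.

At the end of the step stand the two rings `CN1C=C(Cl)N(c2c(F)c(F)c(F)c(F)c2F)N1C` and `CN1C=C(Cl)N(c2ccc(Br)cc2)N1C`. The reaction energy in electronic energy between the separate, relaxed molecules of the two sides at ωB97M-V/def2-TZVP//B3LYP-D3(BJ)/def2-SVP in the gas phase for the 4-bromophenyl member, -60.8 kcal/mol, is lower than that for the pentafluorophenyl member, -58.0 kcal/mol. A second pair of barriers stands beside the first: the barrier in electronic energy above the separated molecules at B3LYP-D3(BJ)/def2-SVP in the gas phase for the pentafluorophenyl member, 12.5 kcal/mol, and that for the 4-bromophenyl member, 11.8 kcal/mol, are about the same.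

Does the N8-C3 distance at the transition state go along with the barrier here?

In this pair the lower barrier in electronic energy above the separated molecules at ωB97M-V/def2-TZVP//B3LYP-D3(BJ)/def2-SVP in the gas phase goes with the longer N8-C3 distance at the transition state.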